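`[CH2:8]=[NH+:9][CH2-:7].C[C:3](C)=[CH:4]OC(F)(F)F`

C3 of the alkene bears two methyl groups and C4 a trifluoromethoxy group, joined through oxygen, beside one hydrogen: you can read that straight off the drawing, `[CH2:8]=[NH+:9][CH2-:7].C[C:3](C)=[CH:4]OC(F)(F)F>>C[C:3]1(C)[CH2:8][NH:9][CH2:7][C@H:4]1OC(F)(F)F`. The step drawn here, read from left to right, is a 1,3-dipolar cycloaddition of an azomethine ylide to an alkene. What stands opposite the alkene `C[C:3](C)=[CH:4]OC(F)(F)F`? You have `[CH2:8]=[NH+:9][CH2-:7]`, a chain of three heavy atoms, C8, N9 and C7. C8 is a methylene end, double-bonded to N9. N9 bears one hydrogen and the formal positive charge. C7 is the other methylene end and bears the formal negative charge. Neither end carries a substituent. And what do you find on the product side? One neutral molecule, `C[C:3]1(C)[CH2:8][NH:9][CH2:7][C@H:4]1OC(F)(F)F`, with a saturated ring of five atoms that runs C3, C8, N9, C7, C4. Which bonds are new? Two bonds form, C8-C3 and C7-C4. Which are gone? None breaks outright, but C8-N9 drops to a single bond, and C3-C4 drops to a single bond. What has become of the charges? You will find neither formal charge on N9 or C7 in the product. And what is new at C4? It is drawn as a stereocentre, with one configuration given. A single level serves throughout, B3LYP-D3(BJ)/def2-SVP in the gas phase, for geometries and harmonic frequencies too; both reaction energies are taken between the separate, relaxed molecules of the two sides, the reactant side's energy being taken off the product side's; the class is one in which two molecules become one. For this step the calculation gives a reaction energy of -64.9 kcal/mol in electronic energy and of -58.5 kcal/mol with zero-point energy: its correction is +6.4 kcal/mol. The correction is a change in zero-point energy, the energy that every vibration keeps even at absolute zero: one molecule made from two has more vibrations than the two had together. Over 22,029 computed steps of every class in which two molecules become one (up to 28 non-hydrogen atoms), the corrections have their median at +4.5 kcal/mol; +3.4 kcal/mol to +5.6 kcal/mol holds four in five; for a step whose class is not counted, that gives: electronic reaction energy plus 4.5 kcal/mol, margin 1.1 kcal/mol. That count is mostly of cycloadditions, though, and a whole class of any kind can lie outside its margin. Counting this class alone, 449 steps give a median correction of +5.2 kcal/mol, four in five between +4.6 kcal/mol and +6.3 kcal/mol; this step's own correction lies over that range. With the class known, add 5.2 kcal/mol to a further step's electronic reaction energy to get the one with zero-point energy, with a margin of 1.1 kcal/mol, that range's farthest reach from its median; what the margin covers is the correction's spread, not the error of a reaction energy. For this step the count of molecules alone leads to -60.4 kcal/mol, the calculation to -58.5 kcal/mol: a gap of 1.9 kcal/mol, outside the count's margin of 1.1 kcal/mol. The class's rule yields -64.9 kcal/mol plus 5.2 kcal/mol, that is -59.7 kcal/mol, and leaves 1.2 kcal/mol to the computed -58.5 kcal/mol: outside the class's margin of 1.1 kcal/mol; here the class's rule comes nearer.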